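A forecaster working blind had the drawn structures and the bonds that change, and it saw no number of the calculation. The step as drawn is `O=[c:6]1[o:7][c:4](C2CCC2)[n:8][s:1]1>>O=[C:6]=[O:7].C1CC([C:4]#[N+:8][S-:1])C1`. The step drawn here, read from left to right, is a loss of carbon dioxide from a 1,3,4-oxathiazol-2-one to a nitrile sulfide. The reactant `O=[c:6]1[o:7][c:4](C2CCC2)[n:8][s:1]1` is a five-membered ring. The ring links S1 to C6, C6 to O7, O7 to C4, C4 to N8 and N8 back to S1. C6 carries a carbonyl oxygen outside the ring, and C4 carries a cyclobutyl group. Two bonds break, C4-O7 and S1-C6. C6 leaves with O7 as carbon dioxide, `O=C=O`, while C4, N8 and S1 stay joined in the nitrile sulfide `[S-:1][N+:8]#[C:4]C1CCC1`, which is drawn with a triple bond between C4 and N8.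

Three questions would remain for anyone holding only these drawings: how high the barrier is, how long the two breaking bonds are at the saddle point, and where on the path that point sits. The forecaster reasoned that the barrier would have to pay for disrupting the heterocycle and for creating a high-energy dipole. The forecaster judged S1-C6 to be the weaker and longer of the two breaking bonds. The sulfur-carbon bond should therefore end up the longer of the pair at the saddle point, and C4-O7 should stay shorter from its shorter start. The forecaster reasoned that bond breaking would dominate, while the electronic rearrangement toward the dipole would be only partly accomplished. The transition state should therefore sit near the middle of the path.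

The computed ring has C4-O7 at 1.37 Å at the reactant end of the path and S1-C6 at 1.79 Å. The saddle point above it has a single imaginary frequency of 405i cm-1, and the path runs in one stage. At that point the carbon-oxygen bond appears as C4-O7 at 2.05 Å at the transition state. The forecast of 1.85 Å for C4-O7 is 0.20 Å shorter than the calculated value. Its partner on sulfur shows S1-C6 at 2.21 Å. Concerning this second distance, the forecast of 2.35 Å for S1-C6 is 0.14 Å longer than the calculated value and counts as a hit.

How high does this structure stand, and where do the products lie? What follows is free energy (low modes after Grimme, 1 atm) at ωB97M-V/def2-TZVP on geometries from B3LYP-D3(BJ)/def2-SVP in the gas phase wherever nothing else is named, with each barrier counted from the reactant at its lowest located minimum. Across the step the calculation places a reaction energy in free energy (low modes after Grimme, 1 atm) between the separate, relaxed molecules of the two sides at ωB97M-V/def2-TZVP//B3LYP-D3(BJ)/def2-SVP in the gas phase that comes to 7.3 kcal/mol. The climb to the saddle point comes out as a 36.0 kcal/mol barrier in free energy (low modes after Grimme, 1 atm) above the reactant at its lowest located minimum at ωB97M-V/def2-TZVP//B3LYP-D3(BJ)/def2-SVP in the gas phase. The blind forecast of 31.0 kcal/mol for the barrier in free energy (low modes after Grimme, 1 atm) above the reactant at its lowest located minimum at ωB97M-V/def2-TZVP//B3LYP-D3(BJ)/def2-SVP in the gas phase lies 5.0 kcal/mol under the calculated value.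

How far has each bond come at that point? Charges are IAO charges and bond orders are Wiberg bond orders in the IAO basis, at B3LYP-D3(BJ)/def2-SVP. The optimised structure carries a C4-O7 bond order of 0.26 at the transition state and an S1-C6 bond order of 0.52. Of the bonds that remain, it has a C4-N8 bond order of 2.28 and a C6-O7 bond order of 1.55. What happens to the charge on the atoms at the breaking bonds? O7 carries -0.30 e on O7 at the reactant end of the path, against -0.44 e on O7 at the transition state. C6 carries 0.36 e on C6 at the reactant end of the path, against 0.52 e on C6 at the transition state. S1 carries 0.33 e on S1 at the reactant end of the path, against 0.07 e on S1 at the transition state.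

Which of the two bonds does the motion across the saddle point favour? C4-O7 makes up 61% of the stretching of the two breaking bonds in the imaginary mode, and S1-C6 makes up 39% of the stretching of the two breaking bonds in the imaginary mode. Along the path C4-O7 changes before S1-C6. The pair has a synchronicity of 0.81 at the transition state. In terms of progress, C4-O7 stands at 75% of its change in bond order at the transition state, and S1-C6 stands at 51% of its change in bond order. On average the two breaking bonds stand at 63% of their change in bond order. The blind forecast that the transition state would be central does not hold: this is a late transition state.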